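The bonds to be made and broken carry their atom labels in `C[CH:8]=[C:4]=O.CC(C)[C:9](C)=[C:5]=O>>CC(C)[C@:9]1(C)[C:4](=O)[C@@H:8](C)[C:5]1=O`. As drawn, from left to right, this step is a [2+2] cycloaddition of two ketenes to a cyclobutane-1,3-dione. C8-C5 and C4-C9 are the two bonds that form, and each of them joins one ketene to the other. One partner is methylketene: its C8 bears a methyl group and a hydrogen, and its C4 is the central ketene carbon, double-bonded to both C8 and an oxygen. In the other partner, C9 bears a methyl group and an isopropyl group, and C5 is the central ketene carbon, double-bonded to both C9 and an oxygen. C8-C4 drops to a single bond, and C9-C5 drops to a single bond. The product is a four-membered ring running C9, C4, C8, C5 and back to C9. C4 and C5 stand opposite each other in that ring as its two ketone carbons. C8 now has three carbon neighbours and a hydrogen, C9 has four carbon neighbours, and both are drawn as stereocentres. As its zero a barrier has the separated molecules; no structure was relaxed in a solvent model: each such model acts on the gas-phase geometries as they are; the level is B3LYP-D3(BJ)/def2-SVP throughout, and the kind of energy is electronic. For this step the calculation gives a barrier of 17.6 kcal/mol in the gas phase and of 14.3 kcal/mol in a conductor-like polarizable continuum model of toluene; the shift with the change of medium is -3.3 kcal/mol. Taking the 51 counted steps of the class together, the shift of the barrier has -2.5 kcal/mol as its median and -3.5 kcal/mol to -1.7 kcal/mol as the span of eight in ten; this step belongs to those counted and lies within that span. For a further step that belongs to this class, to get the barrier in the conductor-like model of toluene, take 2.5 kcal/mol off the one in the gas phase, the margin being 1.0 kcal/mol, the farthest that the span runs from its median; no error of a continuum model is in that margin, only the spread of the shift. This step's barrier by the rule is 17.6 kcal/mol less 2.5 kcal/mol, which is 15.1 kcal/mol, while the conductor-like model of toluene gives 14.3 kcal/mol, and that leaves 0.8 kcal/mol, inside the margin; with nothing taken off the gap would be 3.3 kcal/mol.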